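The forecaster thought at once of a ring closure in which a three-atom unit adds across a double bond. The drawn structures show the rest. In `N#C[C:8]#[N+:3][O-:5].COC(=O)[C:1](Cl)=[CH2:9]>>COC(=O)[C@:1]1(Cl)[O:5][N:3]=[C:8](C#N)[CH2:9]1` the atoms C8, N3 and O5 lie in a row in one molecule, and C1 and C9 share the double bond of the other. C8-C9 forms and O5-C1 forms, and the product holds a ring of five atoms. C8 bears a cyano group; C1 bears the chlorine and the ester group; C9 is a plain methylene end.

Which of the two new bonds would be the tighter one at the saddle point? The forecaster reasoned that the cyano group makes C8 electrophilic, so that C8 would seek the open methylene end. It thought that O5 would close onto the doubly substituted C1 only afterwards. The carbon-carbon contact was therefore expected to be clearly shorter than the carbon-oxygen contact.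

How high would the climb be? The forecaster judged the orbital match of two electron-poor molecules to be only middling, but it thought the three-atom unit reactive by nature. It expected a small electronic barrier, and it expected the cost of bringing two molecules together to come on top of that. With both contacts still long, the forecaster pictured a transition state lying early on the path.

Now to the calculation, beginning with names: partner A is `N#C[C:8]#[N+:3][O-:5]`, which bears N3, O5 and C8, and partner B is `[CH2:9]=[C:1](Cl)C(=O)OC`, which bears C1 and C9. The reacting atoms form a ring of five atoms at the saddle point, with the ester carbonyl group s-cis to the C1-C9 double bond.

For the carbon-carbon contact the optimised structure has a C8-C9 distance of 2.15 Å at the transition state. The forecast of 2.20 Å for C8-C9 came out 0.05 Å too long, which counts as a hit.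

The carbon-oxygen contact comes next, and the same structure shows an O5-C1 distance of 2.51 Å. On this second distance, the forecast of 2.50 Å for O5-C1 came out 0.01 Å too short, which counts as a hit.

How far have the bonds come? A convention is needed here: by bond order is meant the Wiberg bond order in the IAO basis, by charge the IAO charge, at B3LYP-D3(BJ)/def2-SVP. In these terms the bond order of C8-C9 at the transition state, 0.31, is larger than that of O5-C1, 0.15. Measured against the product, the two forming bonds have made 24% of their change in bond order on average at the transition state. As to where the saddle point lies, the blind forecast that the transition state would be early holds: this is an early transition state.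

What does each molecule pay to reach this shape? For all energies, what follows is free energy (harmonic, 1 atm) at ωB97M-V/def2-TZVP on geometries from B3LYP-D3(BJ)/def2-SVP in the gas phase wherever nothing else is named, with each barrier counted from the separated molecules. In the split of the electronic barrier, the electronic distortion energy of partner A at B3LYP-D3(BJ)/def2-SVP in the gas phase, 17.6 kcal/mol, is larger than that of partner B, 3.7 kcal/mol. Against these costs stands an electronic interaction energy of -13.6 kcal/mol between the two distorted partners at the transition state at B3LYP-D3(BJ)/def2-SVP in the gas phase. The outcome of that split is a 7.8 kcal/mol barrier in electronic energy above the separated molecules at B3LYP-D3(BJ)/def2-SVP in the gas phase.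

How high, then, is the whole climb? The computed answer is a 22.6 kcal/mol barrier in free energy (harmonic, 1 atm) above the separated molecules at ωB97M-V/def2-TZVP//B3LYP-D3(BJ)/def2-SVP in the gas phase. The blind forecast of 23.0 kcal/mol for the barrier in free energy (harmonic, 1 atm) above the separated molecules at ωB97M-V/def2-TZVP//B3LYP-D3(BJ)/def2-SVP in the gas phase came out 0.4 kcal/mol too high, which counts as a hit.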